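Which groups sit on or next to the reacting atoms of `[BH3-:1][NH3+:7].C/[N:8]=[CH:4]/c1ccccc1Cl>>[BH2:1][NH2:7].C[NH:8][CH2:4]c1ccccc1Cl`?

The step drawn here, read from left to right, is a transfer of two hydrogens from an amine borane to an imine.

What does the amine borane bring? In `[BH3-:1][NH3+:7]`, boron B1 and nitrogen N7 are joined by a single bond. B1 bears three hydrogens and a formal negative charge, and N7 bears three hydrogens and a formal positive charge. Of these six hydrogens, two react: H1 on B1 and H7 on N7. The other four stay on the atoms that carry them.

What does the imine bring? In `C/[N:8]=[CH:4]/c1ccccc1Cl`, C4 and N8 are joined by a double bond. N8 bears a methyl group and no hydrogen. C4 bears one hydrogen and a benzene ring. This ring is six-membered, with a chlorine atom ortho to its point of attachment.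

Which bonds break? H7-N7 breaks, and B1-H1 breaks. Each of the two lies in the amine borane, one on its nitrogen and one on its boron.

Which bonds form? H7-N8 forms at the imine nitrogen, and H1-C4 forms at the imine carbon. In the same step, C4-N8 drops to a single bond.

What is new on the right side, in `[BH2:1][NH2:7]` and `C[NH:8][CH2:4]c1ccccc1Cl`? In the amine, N8 now bears the former H7 beside its methyl group, and C4 is a methylene group carrying the former H1. In the other product, B1 and N7 bear two hydrogens each, and as drawn neither atom has a formal charge.

Gas phase, electronic energies, barriers from the separated molecules; the geometries come from B3LYP-D3(BJ)/def2-SVP. At M06-2X/def2-TZVP this step's barrier is 11.3 kcal/mol, at ωB97M-V/def2-TZVP 12.8 kcal/mol: a move by +1.5 kcal/mol. Over 52 steps of the class, computed alike, that change has a median of +1.5 kcal/mol; its middle eight tenths run from +0.8 kcal/mol to +2.1 kcal/mol: this step lies inside that span. What to allow for on a next step of this class computed alike: 0.7 kcal/mol around the barrier at M06-2X/def2-TZVP with the class's median added, as in eight of ten or more of these steps. For this step the sum is 12.8 kcal/mol and the barrier at ωB97M-V/def2-TZVP 12.8 kcal/mol: 0.0 kcal/mol apart, within the allowance; with nothing added the two barriers lie 1.5 kcal/mol apart; this step is one of the 52 steps counted.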